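In `C[Si](C)(C)[CH:5]=[N+:8]=[N-:4]` the carbon C5 carries a trimethylsilyl group and one hydrogen, and it is joined through N8 to the terminal nitrogen N4; as drawn, N8 bears the positive and N4 the negative formal charge. Its partner `C[C:7]1=[CH:6]C(=O)OC1=O` is a five-membered cyclic anhydride whose ring double bond joins C7 and C6. C7 carries a methyl group and C6 a hydrogen, and each of the two is flanked by one carbonyl group of the anhydride.

The product `C[Si](C)(C)[C@H:5]1[N:8]=[N:4][C@@H:6]2C(=O)OC(=O)[C@:7]12C` tells which bonds have to change. C5-C7 forms and N4-C6 forms, so the silyl-bearing carbon ends up beside the methyl-bearing carbon, and the terminal nitrogen beside the carbon with the hydrogen. C7-C6 drops to a single bond, and C5-N8 drops to a single bond. A new ring of five atoms is thereby fused to the anhydride ring along C7-C6. At the saddle point the reacting atoms C5, N8, N4, C6 and C7 form a ring of five atoms.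

The saddle point and the minima on both sides of it were optimised at B3LYP-D3(BJ)/def2-SVP, and each further level enters as a single point on those structures. How high is the barrier at the level of the optimisation, and what does each of the other levels make of this same step? For what comes next, the level is B3LYP-D3(BJ)/def2-SVP in the gas phase and the energies are given in electronic energy, unless something else is named; a barrier is counted from the separated molecules.

For the cycloaddition itself the calculation finds a barrier of 9.9 kcal/mol in electronic energy above the separated molecules at B3LYP-D3(BJ)/def2-SVP in the gas phase. With the second basis set there is a barrier of 13.5 kcal/mol in electronic energy above the separated molecules at B3LYP-D3(BJ)/def2-TZVP//B3LYP-D3(BJ)/def2-SVP in the gas phase. The next level in turn yields a barrier of 8.7 kcal/mol in electronic energy above the separated molecules at PBE0-D3(BJ)/def2-SVP//B3LYP-D3(BJ)/def2-SVP in the gas phase. The final level of the series returns a barrier of 16.7 kcal/mol in electronic energy above the separated molecules at ωB97X-D/def2-TZVP//B3LYP-D3(BJ)/def2-SVP in the gas phase.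

The reaction energies are taken in the same order of levels. The ring closure comes with a reaction energy of -20.2 kcal/mol in electronic energy between the separate, relaxed molecules of the two sides at B3LYP-D3(BJ)/def2-SVP in the gas phase. Next stands a reaction energy of -14.3 kcal/mol in electronic energy between the separate, relaxed molecules of the two sides at B3LYP-D3(BJ)/def2-TZVP//B3LYP-D3(BJ)/def2-SVP in the gas phase. Then comes a reaction energy of -27.9 kcal/mol in electronic energy between the separate, relaxed molecules of the two sides at PBE0-D3(BJ)/def2-SVP//B3LYP-D3(BJ)/def2-SVP in the gas phase. The series closes with a reaction energy of -21.7 kcal/mol in electronic energy between the separate, relaxed molecules of the two sides at ωB97X-D/def2-TZVP//B3LYP-D3(BJ)/def2-SVP in the gas phase.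

What remains is the distance of each barrier from that of the optimisation level. Set against B3LYP-D3(BJ)/def2-SVP, B3LYP-D3(BJ)/def2-TZVP//B3LYP-D3(BJ)/def2-SVP raises the barrier, counted from the separated molecules, by 3.6 kcal/mol, both in electronic energy in the gas phase. Set against B3LYP-D3(BJ)/def2-SVP, PBE0-D3(BJ)/def2-SVP//B3LYP-D3(BJ)/def2-SVP lowers the barrier, counted from the separated molecules, by 1.1 kcal/mol, both in electronic energy in the gas phase. Set against B3LYP-D3(BJ)/def2-SVP, ωB97X-D/def2-TZVP//B3LYP-D3(BJ)/def2-SVP raises the barrier, counted from the separated molecules, by 6.9 kcal/mol, both in electronic energy in the gas phase.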